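On the left of `C[B:3](C)[CH2:6][C:9](C)=[O:1]>>C[B:3](C)[O:1][C:9](C)=[CH2:6]`, boron B3 carries two methyl groups and the methylene carbon C6, and C6 is joined in turn to the carbonyl carbon C9, which bears a methyl group and the oxygen O1.

The step drawn here, read from left to right, is a 1,3-shift of boron from carbon to oxygen in an alpha-boryl ketone.

The reactant `C[B:3](C)[CH2:6][C:9](C)=[O:1]` is a neutral open chain. Its four reacting atoms lie in the sequence B3, C6, C9, O1, with boron and oxygen at the two ends of that sequence and no bond between them as drawn. B3 has three bonds, all to carbon: two to its methyl groups and one to C6. C6 has two hydrogens, and they are on the same carbon in the product. C9 has three neighbours: C6, O1 and its methyl group. O1 has a double bond to C9 and no other bond.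

Between the two structures, one bond forms and one breaks. B3-O1 forms, and B3-C6 breaks. C6-C9 rises to a double bond, and C9-O1 drops to a single bond. No hydrogen changes its atom, and the three methyl groups keep their places on B3 and C9.

The product `[CH2:6]=[C:9](C)[O:1][B:3](C)C` is neutral as well and holds the same atoms in a new connection: boron now bears oxygen in place of carbon, O1 links B3 to C9, and C6 is the methylene end of a carbon-carbon double bond.

B3LYP-D3(BJ)/def2-SVP, gas phase, for energies, geometries and harmonic frequencies alike; in this class one molecule passes through the saddle point, and both barriers count from the reactant at its lowest located minimum. Added here is the change in zero-point energy, the energy that a molecule's vibrations keep even at absolute zero. The barrier goes from 9.7 kcal/mol in electronic energy to 9.4 kcal/mol with zero-point energy: by -0.3 kcal/mol. Over 59 counted reactions of the class: a median of -0.8 kcal/mol, -2.0 kcal/mol to -0.1 kcal/mol for four in five. What to try on a further reaction of the class: take off 0.8 kcal/mol, allow a margin of 1.2 kcal/mol; at least four cases in five stayed inside that. For this reaction the median correction gives 8.9 kcal/mol, the computed barrier 9.4 kcal/mol: a gap of 0.5 kcal/mol, inside the margin.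

How often such an estimate holds was counted on some computed cases of the class; for further cases it may hold less often.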